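`CC(C)[C:6]1=[C:2](Cl)[C:3](=[O:1])[C:5](=[O:4])[O:8]1`

Question: what does exchanging the isopropyl group on C6 for a 4-fluorophenyl group do to the loss of carbon monoxide from this ring?

The two reactants are `CC(C)[C:6]1=[C:2](Cl)[C:3](=[O:1])[C:5](=[O:4])[O:8]1`, the isopropyl member, and `[O:4]=[C:5]1[O:8][C:6](c2ccc(F)cc2)=[C:2](Cl)[C:3]1=[O:1]`, the 4-fluorophenyl member. Each has a five-membered ring of C6, C2, C3, C5 and O8. C2 carries chlorine, C3 carries the carbonyl oxygen O1, C5 carries the carbonyl oxygen O4, and C6 carries the group that varies. Nothing else differs between the two.

Two ring bonds must break: O8-C5 and C5-C3. C5 departs with O4 as carbon monoxide. Of the bonds that stay, O8-C6 rises to a double bond, C2-C6 drops to a single bond, C3-C2 rises to a double bond and C5-O4 rises to a triple bond. What remains is `CC(C)C(=O)C(Cl)=C=O` from the isopropyl member and `O=C=C(Cl)C(=O)c1ccc(F)cc1` from the 4-fluorophenyl member.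

The varied group therefore stands on C6, an atom that keeps both its ring neighbours as drawn and changes the order of both bonds to them. C6 is bonded to O8, one end of the breaking bond O8-C5. C5-C3 lies on the far side of C5, two bonds away from C6 through C2 on one path.

Two things are open. How high is the barrier with each group? And how do the two breaking bonds stand at each transition state?

What follows is electronic energy at ωB97M-V/def2-TZVP on geometries from B3LYP-D3(BJ)/def2-SVP in the gas phase wherever nothing else is named, with each barrier counted from the reactant at its lowest located minimum. For this pair, going from the isopropyl member to the 4-fluorophenyl member raises the barrier in electronic energy above the reactant at its lowest located minimum at ωB97M-V/def2-TZVP//B3LYP-D3(BJ)/def2-SVP in the gas phase by 2.0 kcal/mol, from 31.0 kcal/mol to 33.0 kcal/mol.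

Now to the transition states, with O8-C5 as the bond beside the varied group, then C5-C3, then the evenness of the two. The bond orders are of Wiberg's kind, in the IAO basis, at B3LYP-D3(BJ)/def2-SVP. Set side by side, the two members are about the same in the O8-C5 distance, the C5-C3 distance, the mean share of their change in bond order that the two breaking bonds have made and the synchronicity, all at the transition state.

How does O8-C5 stand against C5-C3 in the 4-fluorophenyl member? At the transition state of the 4-fluorophenyl member, O8-C5 is further along than C5-C3.

Where on the path does the saddle point lie? In the calculation, the transition state is late in both members.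

Where does the step end? The reaction energy in electronic energy between the separate, relaxed molecules of the two sides at ωB97M-V/def2-TZVP//B3LYP-D3(BJ)/def2-SVP in the gas phase for the isopropyl member, 19.0 kcal/mol, is lower than that for the 4-fluorophenyl member, 20.5 kcal/mol.

The geometries have a pair of barriers of their own, and the barrier in electronic energy above the reactant at its lowest located minimum at B3LYP-D3(BJ)/def2-SVP in the gas phase for the isopropyl member, 30.7 kcal/mol, is lower than that for the 4-fluorophenyl member, 35.4 kcal/mol.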